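Bonds to make and break in this step, `C=[C:5]1O[C:1](O)=[C:2](N)[N:8]1N>>C=[C:5]1O[C@@:1]1(O)/[C:2](N)=[N:8]/N`: C1-C5 forms, N8-C5 breaks. By its class are meant the steps of two public data sets, computed anew, that share its pattern of bonds formed, broken and changed in order between the same elements.

The reactant, `C=[C:5]1O[C:1](O)=[C:2](N)[N:8]1N`, is a neutral five-membered ring. Going round it: C5, the ring oxygen, C1, C2, N8, and back to C5. The one double bond inside the ring joins C1 and C2. C5 carries a methylene end through an exocyclic double bond, which is drawn on both sides of the reaction. C1 bears a hydroxy group beside the ring oxygen. C2 bears an amino group. N8, bonded to both C2 and C5, bears a second amino group through a nitrogen-nitrogen single bond. C5 starts with an oxygen and a nitrogen on it, and C1 with two oxygens.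

No atom leaves and no hydrogen moves as drawn: reactant and product are uncharged isomers. The drawn bond orders change as well: N8-C2 rises to a double bond, and C1-C2 drops to a single bond. At the saddle point the reacting atoms C1, C2, N8 and C5 form a ring of four atoms.

In the product, `C=[C:5]1O[C@@:1]1(O)/[C:2](N)=[N:8]/N`, what is new is a three-membered ring of C1, C5 and the oxygen, and the five-membered ring is gone. C1 now bears the hydroxy group and, outside the new ring, C2, and with four different neighbours it is a stereocentre, drawn as one configuration. The chain on C1 is new too: C2 with its amino group, double-bonded to N8, which carries the other amino group.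

Barriers from the minimum at the reactant end of the path, in electronic energy, in the gas phase, on geometries optimised at B3LYP-D3(BJ)/def2-SVP. This step's barrier is 67.3 kcal/mol at M06-2X/def2-TZVP and 66.2 kcal/mol at ωB97M-V/def2-TZVP: it moves by -1.1 kcal/mol. Over 196 steps of the class, computed alike, that change has a median of -1.6 kcal/mol; its middle eight tenths run from -2.2 kcal/mol to 0.0 kcal/mol: this step lies inside that span. For a next step of this class computed alike: add the class's median to the barrier at M06-2X/def2-TZVP and allow for 1.6 kcal/mol: in eight of ten or more of these steps the sum lay that near the barrier at ωB97M-V/def2-TZVP. For this step the sum is 65.7 kcal/mol and the barrier at ωB97M-V/def2-TZVP 66.2 kcal/mol: 0.5 kcal/mol apart, within the allowance; with nothing added the two barriers lie 1.1 kcal/mol apart; this step is itself among the 196 steps counted.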